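`C[C:1]1=[C:9](Cl)[C:4](=O)[C:2](=[O:6])[N:8]1C`

Two bonds have to be broken, N8-C2 and C2-C4, and no link between separate atoms has to be made: `C[C:1]1=[C:9](Cl)[C:4](=O)[C:2](=[O:6])[N:8]1C>>C/[C:1]([C:9](Cl)=[C:4]=O)=[N:8]\C.[C-:2]#[O+:6]`. As drawn, from left to right, this step is a loss of carbon monoxide from a pyrrole-2,3-dione to an imidoylketene. The left side is one molecule, `C[C:1]1=[C:9](Cl)[C:4](=O)[C:2](=[O:6])[N:8]1C`, a five-membered ring of C1, C9, C4, C2 and N8 in which C4 and C2 are neighbouring carbonyl carbons. The right side is two molecules. `C/[N:8]=[C:1](\C)[C:9](Cl)=[C:4]=O` is an open chain running from N8 through C1 and C9 to C4, and `[C-:2]#[O+:6]` is carbon monoxide, made up of C2 and O6. C2 is the ring atom that leaves: it is bonded to N8 and C4 on the left, and on the right O6 is its one partner. N8-C1 is drawn single in the ring and rises to a double bond, which makes N8 an imine nitrogen. C9-C1 drops to a single bond. C4-C9 rises to a double bond, and C4, with its own double bond to oxygen, is the middle carbon of the ketene. C2-O6 rises to a triple bond, drawn with a formal minus charge on C2 and a formal plus charge on O6. A chlorine sits on C9. C1 and N8 each carry a methyl group.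

Everything here is at B3LYP-D3(BJ)/def2-SVP in the gas phase, the geometries and harmonic frequencies too; the class is one in which one molecule becomes two; both reaction energies are differences between the separate, relaxed molecules of the two sides, product side less reactant side; free energies are for ideal gases at 298.15 K, each species at 1 atm. In electronic energy the reaction energy is 47.3 kcal/mol, in free energy 30.6 kcal/mol: this step's correction comes to -16.7 kcal/mol. The entropy term alone comes to -13.5 kcal/mol: two molecules move and turn freely where one did, and what was vibration is now free motion; beside the entropy term stands -3.2 kcal/mol of zero-point energy and thermal enthalpy. Over 8,144 computed steps of every class in which one molecule becomes two (up to 24 non-hydrogen atoms), the corrections centre on a median of -15.1 kcal/mol, with four in five between -17.1 kcal/mol and -13.3 kcal/mol; where no class is known, take 15.1 kcal/mol off the electronic reaction energy and keep a margin of 2.0 kcal/mol. That margin comes from the steps counted, most of which lose a small molecule, and does not hold for every class: many steps that split a molecule take off about 18 kcal/mol. Within the class, over 226 counted steps, the correction has its median at -16.5 kcal/mol; -17.0 kcal/mol to -15.8 kcal/mol holds four of five; the step told here stands inside that range. On a further step of the class the estimate of the reaction energy in free energy is its electronic reaction energy less 16.5 kcal/mol, give or take 0.7 kcal/mol, that range's farthest reach from its median; the margins told here describe the correction's spread, not the reaction energy's accuracy. For this step the coarser estimate is 32.2 kcal/mol, the computed value 30.6 kcal/mol: 1.6 kcal/mol away, inside the coarser rule's margin of 2.0 kcal/mol. By the class's rule the estimate is 47.3 kcal/mol less 16.5 kcal/mol, or 30.8 kcal/mol: a gap of 0.2 kcal/mol to the computed 30.6 kcal/mol, inside that rule's margin of 0.7 kcal/mol; on this step the class's rule is the closer of the two. With the geometries unchanged, a better level, ωB97M-V/def2-TZVP, gives this step an electronic reaction energy of +37.7 kcal/mol.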